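How high is the barrier for moving a fluorinated aryl ring from boron onto palladium in this complex? The step reads: `[Pd+:8](<-[OH:7][B-:3]([OH:2])([c:6]1ccc(F)cc1)O)(<-[P:4](c1ccccc1)(C)C)[c:5]1c(C#[N:1])c(cc(c1)-c1ccn(C[C@H](NC(=O)c2cc(C(=O)C)[nH]n2)C)n1)F>>[Pd:8](<-[P:4](C)(c1ccccc1)C)([c:5]1c(C#[N:1])c(F)cc(c1)-c1nn(cc1)C[C@@H](C)NC(=O)c1n[nH]c(C(=O)C)c1)(<-[OH:7][B:3](O)[OH:2])[c:6]1ccc(cc1)F`

The source of the coordinates and energies is a neural network potential named OrbMol v2.

On the drawing, Pd8 carries the aryl carbon C5, the phosphorus P4 and the hydroxyl oxygen O7, and O7 is bonded in turn to B3. The ring at C5 bears a nitrile beside C5 and a fluorine beside the nitrile carbon. It also bears a pyrazole, whose ring nitrogen leads through a methyl-branched chain to an amide and a further pyrazole with an acetyl group. B3 holds C6 of a para-fluorophenyl ring and hydroxyl groups, among them the one carrying H2. A positive charge sits on Pd8 and a negative charge on B3.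

What happens here is an aryl transfer from boron to palladium (a transmetalation).

P4 belongs to dimethylphenylphosphine. The para-fluorophenyl ring is the group that moves. Pd8-C6 forms and C6-B3 breaks. In the end drawing, Pd8 holds C5, C6, P4 and O7, and B3 has oxygen atoms alone as neighbours.

Does the moving ring touch palladium before the step begins? The drawing leaves it out, but C6 bridges B3 and Pd8 from the start. Pd8-C6 moves from 2.31 Å in the starting form to 2.16 Å at the top of the barrier and to 2.05 Å in the final form. C6-B3 is 1.66 Å in the starting form and 2.00 Å at the top of the barrier.

How do the groups on palladium sort themselves as the ring crosses? At the top of the barrier the four atoms on Pd8 pair off, C6 across from P4 and O7 across from C5. The angle C5-Pd8-C6 is 104° in the starting form, 92° at the top of the barrier and 89° in the final form. In the starting form Pd8-O7 is 2.10 Å, at the top of the barrier 2.13 Å. Pd8-P4 passes from 2.23 Å through 2.27 Å at the top of the barrier to 2.36 Å.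

What becomes of boron as it gives up the ring? B3-O7 passes from 1.59 Å through 1.49 Å at the top of the barrier to 1.40 Å. At the top of the barrier the sum of the three oxygen-boron-oxygen angles at B3 comes to 343°; it is 330° in the starting form and 360° in the final form.

The potential was built to copy ωB97M-V/def2-TZVPD.

Does H2, on a boron hydroxyl, reach toward the nitrile nitrogen N1? H2···N1 is 3.1 Å in the starting form, 2.4 Å at the top of the barrier and 2.2 Å in the final form.

The scale is gas-phase electronic energy, from the first minimum.

This step has a barrier of 8.8 kcal/mol.

A single initial conformer underlies the barrier.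

The step ends 9.2 kcal/mol below its start and carries a return barrier of 18.0 kcal/mol.

No further arrangement of the groups round palladium was computed.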